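Start with the groups around the reacting atoms in `Fc1ccccc1[C:9]#[N+:7][S-:4].C[C:6]#[C:3]C=O>>C[c:6]1[s:4][n:7][c:9](-c2ccccc2F)[c:3]1C=O`. As drawn, from left to right, this step is a 1,3-dipolar cycloaddition of a nitrile sulfide to an alkyne.

The left-hand molecule, `Fc1ccccc1[C:9]#[N+:7][S-:4]`, is a chain of three atoms, C9, N7 and S4, attached to a benzene ring. C9 is joined directly to that ring, and the fluorine stands on the ring carbon next door, ortho to the chain. C9 has a triple bond to N7, N7 carries the formal plus charge, and S4 at the other end carries the formal minus charge and has no other substituent. The partner, `C[C:6]#[C:3]C=O`, is an alkyne with two different ends. C6 carries a methyl group. C3 carries a formyl group, so the aldehyde carbon stands right next to a reacting atom, and its carbon-oxygen double bond is untouched in the drawing. Neither alkyne carbon has a hydrogen on it.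

Two bonds form. C9-C3 is the new bond from the nitrile carbon to the formyl-bearing alkyne carbon, and S4-C6 is the new bond from sulfur to the methyl-bearing alkyne carbon. The drawing thus pairs the aryl-bearing end of the chain with the aldehyde end of the alkyne, and the sulfur end with the methyl end. C9-N7 and C3-C6, both triple as drawn, become ring bonds. Every atom of both molecules stays on board, and the formal charges are gone. The product, `Cc1snc(-c2ccccc2F)c1C=O`, has a new five-membered ring with sulfur and nitrogen side by side, and its three carbons carry the methyl, formyl and fluorophenyl groups.

Counted from the separated molecules: electronic energies, gas phase, geometries from B3LYP-D3(BJ)/def2-SVP throughout. Between B3LYP-D3(BJ)/def2-SVP and ωB97M-V/def2-TZVP this step's barrier moves by +2.9 kcal/mol: from 4.0 kcal/mol to 6.9 kcal/mol. For that change the class's median is +3.9 kcal/mol over 298 steps computed alike; eight of ten lie between +3.2 kcal/mol and +5.3 kcal/mol; this step lies under the lower end of that span. A next step of this class computed alike: its barrier at B3LYP-D3(BJ)/def2-SVP plus the class's median, give or take 1.4 kcal/mol, is what to expect at ωB97M-V/def2-TZVP: it held in eight of ten or more of these steps. Tried on this step: 7.9 kcal/mol expected, 6.9 kcal/mol found at ωB97M-V/def2-TZVP: off by 1.0 kcal/mol, inside the allowance.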